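`[O-:6][N:9]1[N+:3](=[CH2:5])[CH2:2][CH2:8]1`

A: Start with the ring in which the bonds change: N3, C2, C8 and N9, the four atoms that make up the ring of `[O-:6][N:9]1[N+:3](=[CH2:5])[CH2:2][CH2:8]1`. N3 carries a positive formal charge and an exocyclic methylene, C5. N9 carries the oxide O6.

B: And the products?

A: `[O:6]=[N:9][N:3]=[CH2:5]` and `[CH2:8]=[CH2:2]`. Read from the drawings, N3-C2 breaks and N9-C8 breaks. The link N3 to N9 stays, and so does the link C2 to C8, so the ring comes apart into two pieces.

B: C2-C8 rises to a double bond in the ethene, and N9-O6 rises to a double bond in the other fragment. C5 is drawn doubly bonded to N3 on both sides, so the drawing says nothing there.

A: Agreed. The reacting atoms at the saddle point are the same ring of four atoms.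

B: Then the open questions. Where on the path does the transition state lie? How do the two ring bonds to nitrogen stand at each point we visit? How high is the barrier?

A: Two conventions are needed. On bonding, by bond order is meant the Wiberg bond order in the IAO basis. On energies, barriers are counted from the minimum at the reactant end of the path; unless something else is named they are given in electronic energy, in the gas phase, at B3LYP-D3(BJ)/def2-SVP.

B: Good. Take a point on the reactant side and look at the two ring bonds that link carbon to nitrogen, their lengths and their bond orders.

A: In the calculation, 24% into the stretch of the path in which the bonds change, the electronic energy at B3LYP-D3(BJ)/def2-SVP in the gas phase stands at 14.0 kcal/mol above the minimum at the reactant end of the path; N3-C2 is 1.50 Å long (bond order 0.91), N9-C8 is 1.95 Å long (0.56).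

B: Next I want the top of the path. Where is it?

A: On that, the transition state comes at 50% of the stretch of the path in which the bonds change. By the computed bond changes, judged by how far the bond changes have come, the transition state is central.

B: And the two bonds there, relative to each other?

A: The computed bond orders say that N9-C8 is further along than N3-C2 at the transition state. Each bond also has its own midpoint: N9-C8 reaches half of its change at 34% of the stretch of the path in which the bonds change, and N3-C2 reaches half of its change at 52% of that stretch.

B: Does any intermediate interrupt the path?

A: As for its shape, the path runs in one stage.

B: Now the height.

A: The optimised saddle point gives a 22.4 kcal/mol barrier in electronic energy above the minimum at the reactant end of the path at B3LYP-D3(BJ)/def2-SVP in the gas phase. A single-point energy on the same geometries yields a 24.2 kcal/mol barrier in electronic energy above the minimum at the reactant end of the path at ωB97M-V/def2-TZVP//B3LYP-D3(BJ)/def2-SVP in the gas phase.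

B: Then go on to the product end. What is left to look at are the same two contacts between the ethene carbons and the two nitrogens, and the energy there.

A: Close to the end of the stretch, 96% into the stretch of the path in which the bonds change, the electronic energy at B3LYP-D3(BJ)/def2-SVP in the gas phase stands at 6.4 kcal/mol above the minimum at the reactant end of the path; N3-C2 is 2.51 Å long (bond order 0.05), N9-C8 is 2.54 Å long (0.06).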